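`C[N:7]=[C:4]=Nc1ccco1.[O:6]=[CH:5][OH:9]`

Study notes, read off the drawing. The left side has two molecules. One is a carbodiimide with C4 as its central carbon: N7 on one side of C4 carries a methyl group, and the nitrogen on the other side carries a furan ring, attached through the ring carbon next to the ring oxygen. The other is formic acid: C5 carries a hydrogen, O6 is its carbonyl oxygen, and O9 is its hydroxyl oxygen, bearing H9. The step as drawn is `C[N:7]=[C:4]=Nc1ccco1.[O:6]=[CH:5][OH:9]>>C[NH:7]/[C:4](=N/c1ccco1)[O:6][CH:5]=[O:9]`.

As drawn, from left to right, this step is an addition of a carboxylic acid to a carbodiimide over a ring of six, giving the O-acylisourea.

The right side has one molecule. Two bonds are new there, N7-H9 and C4-O6, and one is gone, O9-H9. The acid's hydroxyl hydrogen is now on the nitrogen with the methyl group, while the nitrogen with the furan ring has no hydrogen on either side. The oxygen bonded to C4 is O6, the acid's carbonyl oxygen. N7-C4 drops to a single bond. O6-C5 drops to a single bond and C5-O9 rises to a double bond, so the two oxygens of the acid swap roles: O9 is the carbonyl oxygen of the formyl group on O6, with C5 keeping its hydrogen.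

The level is B3LYP-D3(BJ)/def2-SVP in the gas phase, for geometries and harmonic frequencies too; both reaction energies are differences between the separate, relaxed molecules of the two sides, product side less reactant side; throughout this class two molecules become one. For this step the calculation gives a reaction energy of -21.3 kcal/mol in electronic energy and of -18.6 kcal/mol with zero-point energy: its correction is +2.7 kcal/mol. The correction is a change in zero-point energy, the energy that every vibration keeps even at absolute zero: one molecule made from two has more vibrations than the two had together. Whatever the class, over 30,156 computed steps in which two molecules become one, the largest with 28 non-hydrogen atoms, the middle one of the corrections is +4.5 kcal/mol; four in five stay between +3.4 kcal/mol and +5.6 kcal/mol; for a similar step of a class not counted here the rule by the count of molecules says: add 4.5 kcal/mol to its electronic reaction energy; margin 1.1 kcal/mol. That margin comes from the classes counted, most of them cycloadditions, and holds less often outside them. +2.7 kcal/mol is the median correction of 71 counted steps of this one class; four in five of them lie from +2.5 kcal/mol to +3.0 kcal/mol; this step lies inside that range. The reaction energy with zero-point energy of a further step of this class is estimated as its electronic reaction energy plus 2.7 kcal/mol, the margin being 0.3 kcal/mol (how far that range reaches from its median: at least four in five of the counted steps stay within that margin); the two margins come from how far the corrections scatter; the error of the level itself is in neither. For this step the estimate by the count of molecules is -16.8 kcal/mol, the computed value -18.6 kcal/mol: 1.8 kcal/mol away, outside the count's margin of 1.1 kcal/mol. With the class's median, -21.3 kcal/mol plus 2.7 kcal/mol, the estimate for this step, -18.6 kcal/mol, meets the computed value to the tenth; of the two the class's rule lands nearer.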